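Look at the step as drawn, `N#Cc1cc[nH:2][c:7](=[O:8])n1.[OH2:9]>>N#Cc1cc[n:2][c:7]([OH:8])n1.[OH2:9]`. What has to happen? H2-N2 and O9-H9 break, H2-O9 and O8-H9 form, and C7-O8 drops to a single bond. The water molecule receives the former H2 on O9 and gives up H9 to O8.

That is the cyano member, with `N#Cc1cc[nH:2][c:7](=[O:8])n1` as its ring partner. Now swap one group: the fluoro member starts from `[O:8]=[c:7]1nc(F)cc[nH:2]1`, with fluorine where the cyano group stood and everything else unchanged. Where does that group sit? On the ring carbon opposite N2. This carbon is bonded to none of the named atoms, and none of the bonds that change touch it. You have a change at a distance, then, and two questions to put to it. Does a group out there alter the barrier at all? And what does it do to the transition state, bond by bond?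

Take the barrier. You need a convention for it: energies are given in electronic energy at ωB97M-V/def2-TZVP//B3LYP-D3(BJ)/ma-def2-SVP (with p functions on hydrogen) in a conductor-like polarizable continuum model of water and a barrier is counted from the separated molecules, unless something else is named; the geometries were optimised in that medium too. Going from the cyano member to the fluoro member raises the barrier in electronic energy above the separated molecules at ωB97M-V/def2-TZVP//B3LYP-D3(BJ)/ma-def2-SVP (with p functions on hydrogen) in a conductor-like polarizable continuum model of water by 1.9 kcal/mol, from 9.8 kcal/mol to 11.7 kcal/mol.

Now the transition states. Before you compare bonds, one more convention: bond orders are Wiberg bond orders in the IAO basis, at B3LYP-D3(BJ)/ma-def2-SVP (with p functions on hydrogen). What does the cyano structure look like? The calculation finds lengths of 1.12 Å for H2-O9 and 1.40 Å for O8-H9 and 1.43 Å for H2-N2 and 1.09 Å for O9-H9 at the transition state of the cyano member. And with fluorine? The optimised structure has lengths of 1.12 Å for H2-O9 and 1.36 Å for O8-H9 and 1.43 Å for H2-N2 and 1.12 Å for O9-H9 at the transition state of the fluoro member.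

Begin at N2, the reacting atom opposite the group, with H2-N2, then go on to H2-O9 and O9-H9, the bonds on the oxygen of the water. Set side by side, the two members are about the same in the H2-O9 distance, the H2-N2 distance, the O9-H9 distance, the mean share of their change in bond order that the four forming and breaking bonds have made and the synchronicity, all at the transition state. Now O8-H9, the bond that forms on the oxygen attached to C7. O8-H9 at the transition state of the fluoro member, 1.36 Å, is shorter than that bond at the transition state of the cyano member, 1.40 Å.

How do the bonds stand within each member? At the transition state of the cyano member, H2-N2 is further along than O8-H9, and O9-H9 and O8-H9 are about equally far along at the transition state of the cyano member. At the transition state of the cyano member, O8-H9 is less advanced than H2-O9. Turn to fluorine. At the transition state of the fluoro member, H2-N2 is further along than O8-H9, and at the transition state of the fluoro member, O8-H9 and O9-H9 are about equally far along. At the transition state of the fluoro member, H2-O9 is further along than O8-H9.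

And where along the path do these saddle points lie? The transition state is central in both members.

Where does the step end? For the two product sides, the calculation has it that the reaction energy in electronic energy between the separate, relaxed molecules of the two sides at ωB97M-V/def2-TZVP//B3LYP-D3(BJ)/ma-def2-SVP (with p functions on hydrogen) in a conductor-like polarizable continuum model of water for the cyano member, 3.2 kcal/mol, is lower than that for the fluoro member, 5.9 kcal/mol.

A second pair of barriers closes the case, and you can set it beside the pair you began with: the barrier in electronic energy above the separated molecules at B3LYP-D3(BJ)/ma-def2-SVP (with p functions on hydrogen) in a conductor-like polarizable continuum model of water for the fluoro member, 10.3 kcal/mol, is higher than that for the cyano member, 8.6 kcal/mol.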